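`CS[C:5](=[S:6])[O:9][c:2]1ccccc1-c1ccco1`

How high is the pass that C2 must cross to trade O9 for S6? I start from the drawing: `CS[C:5](=[S:6])[O:9][c:2]1ccccc1-c1ccco1>>CS[C:5]([S:6][c:2]1ccccc1-c1ccco1)=[O:9]`. The step drawn here, read from left to right, is a 1,3 shift of an aryl group from oxygen to sulfur in O-aryl thiono compounds.

I read the left side atom by atom. C5 carries a sulfur with a methyl group, a double bond to S6 and a single bond to O9. O9 links C5 to C2. C2 belongs to a benzene ring, and the ring carbon next to C2 carries a furan ring. Now the right side. C2-S6 forms. C2-O9 breaks. O9-C5 rises to a double bond. C5-S6 drops to a single bond.

I need a yardstick for what comes next. By bond order is meant the Wiberg bond order in the IAO basis, by charge the IAO charge, at B3LYP-D3(BJ)/def2-SVP. Three questions are open. How long are the two bonds at C2 at the saddle point? Which of them has come further? Which of O9 and S6 takes on electrons on the way there?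

I take the lengths. Going in, the bond to be broken has a C2-O9 distance of 1.39 Å at the reactant end of the path. The optimised saddle point has 2.30 Å for C2-S6 and 1.86 Å for C2-O9 at the transition state. At the other end, the new bond has a C2-S6 distance of 1.79 Å at the product end of the path.

Now the progress of each bond. The saddle point carries a C2-S6 bond order of 0.53 at the transition state and a C2-O9 bond order of 0.43. C2-S6 has covered 52% of the way to its product bond order, and C2-O9 has covered 55% of the way to its product bond order. At the transition state, C2-O9 and C2-S6 are about equally far along. I commit to that and place the saddle point on the path. This is a central transition state, and along the path the bonds change in one stage.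

On to the electrons. The reactant has O9 with a charge of -0.29 e at the reactant end of the path and S6 with a charge of -0.15 e. The saddle point has O9 with a charge of -0.37 e at the transition state and S6 with a charge of -0.03 e.

That leaves the height of the pass. Unless the sentence names something else, read every energy as electronic energy at B3LYP-D3(BJ)/def2-TZVP on geometries from B3LYP-D3(BJ)/def2-SVP in the gas phase and every barrier as measured from the reactant at its lowest located minimum. The step has to cross a barrier of 39.7 kcal/mol at B3LYP-D3(BJ)/def2-TZVP//B3LYP-D3(BJ)/def2-SVP in the gas phase, in electronic energy, above the reactant at its lowest located minimum. Does a polar continuum change that picture? At B3LYP-D3(BJ)/def2-SVP, in electronic energy, the SMD (solvation model based on density) continuum model of acetonitrile in place of the gas phase moves the barrier, counted from the reactant at its lowest located minimum, by 0.5 kcal/mol: the two values count as about the same.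

Where does the step end? The calculation closes it with a reaction energy of -13.5 kcal/mol at B3LYP-D3(BJ)/def2-TZVP//B3LYP-D3(BJ)/def2-SVP in the gas phase, in electronic energy, between the reactant and the product, each at its lowest located minimum.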